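`CC(=O)/[CH:4]=[CH:2]/[CH:7]=[CH2:8].Clc1ccccc1[CH:3]=[O:1]`

The bonds of this step change in a ring of six atoms, C8, C7, C2, C4, O1 and C3, laid out in `CC(=O)/[CH:4]=[CH:2]/[CH:7]=[CH2:8].Clc1ccccc1[CH:3]=[O:1]>>CC(=O)[C@@H:4]1[CH:2]=[CH:7][CH2:8][C@H:3](c2ccccc2Cl)[O:1]1`. The step drawn here, read from left to right, is a hetero-Diels-Alder reaction of a diene with a heterodienophile. Reading the two sides, C8-C3 and C4-O1 are the two new bonds. C3-O1 drops to a single bond, as do C8-C7 and C2-C4, and C7-C2 rises to a double bond. The saddle point between the two sides is endo, with the acetyl carbonyl group s-cis to the reacting C2-C4 double bond.

One saddle point can carry several numbers, each of them correct. How high is the barrier of this step, in which kind of energy, and counted from which zero?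

What follows is electronic energy at ωB97M-V/def2-TZVP on geometries from B3LYP-D3(BJ)/def2-SVP in the gas phase, with each barrier counted from the separated molecules, wherever nothing else is named. The reference value for this saddle point is a 22.6 kcal/mol barrier above the separated molecules, in electronic energy at ωB97M-V/def2-TZVP//B3LYP-D3(BJ)/def2-SVP in the gas phase.

What does each further kind of energy make of that value? The zero-point term comes in at the start of the series, and the calculation then yields a 24.4 kcal/mol barrier above the separated molecules, in electronic energy with zero-point energy at ωB97M-V/def2-TZVP//B3LYP-D3(BJ)/def2-SVP in the gas phase. Enthalpy comes next, with a 23.4 kcal/mol barrier above the separated molecules, in enthalpy at ωB97M-V/def2-TZVP//B3LYP-D3(BJ)/def2-SVP in the gas phase. Free energy comes in several versions. The harmonic version gives a 38.4 kcal/mol barrier above the separated molecules, in free energy (harmonic, 1 atm) at ωB97M-V/def2-TZVP//B3LYP-D3(BJ)/def2-SVP in the gas phase. Treating the low modes after Grimme gives a 39.4 kcal/mol barrier above the separated molecules, in free energy (low modes after Grimme, 1 atm) at ωB97M-V/def2-TZVP//B3LYP-D3(BJ)/def2-SVP in the gas phase. The standard state of a free energy for a dissolved species is the reference concentration, fixed by convention, at which that species is counted. The harmonic treatment on the molar scale comes to a 36.5 kcal/mol barrier above the separated molecules, in free energy (harmonic, 1 M) at ωB97M-V/def2-TZVP//B3LYP-D3(BJ)/def2-SVP in the gas phase. With the low modes after Grimme, the same scale gives a 37.5 kcal/mol barrier above the separated molecules, in free energy (low modes after Grimme, 1 M) at ωB97M-V/def2-TZVP//B3LYP-D3(BJ)/def2-SVP in the gas phase.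

Up to here every barrier has started from the separated molecules. The two partners can also be counted from the complex they form, a minimum of its own. Counted from the complex of the two partners the barrier in electronic energy at B3LYP-D3(BJ)/def2-SVP in the gas phase is 7.2 kcal/mol higher than counted from the separated molecules. One caution: in a basis of this size each partner borrows the other's basis functions once the two are close, which lowers the complex and the transition state by a few kcal/mol against the separated molecules (basis-set superposition). What does the complex give in the energies of the opening count? From that zero the calculation yields a 27.5 kcal/mol barrier above the complex of the two partners, in electronic energy at ωB97M-V/def2-TZVP//B3LYP-D3(BJ)/def2-SVP in the gas phase. In free energy on the molar scale, the count from the complex comes to a 31.9 kcal/mol barrier above the complex of the two partners, in free energy (harmonic, 1 M) at ωB97M-V/def2-TZVP//B3LYP-D3(BJ)/def2-SVP in the gas phase.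

Where does the step lead? The step ends in a reaction energy of -15.0 kcal/mol between the minima at the two ends of the path, in electronic energy at ωB97M-V/def2-TZVP//B3LYP-D3(BJ)/def2-SVP in the gas phase. It also shows a reaction energy of -10.1 kcal/mol between the minima at the two ends of the path, in electronic energy at B3LYP-D3(BJ)/def2-SVP in the gas phase.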